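How do I work through this step, `O=C(C)N(C[CH:9]=[CH2:3])c1[c:4]cc(C)cc1C(F)(C(NNc1ccccc1)=O)F>>c1ccc(NNC(C(F)(F)c2cc(c[c:4]3[CH2:3][CH:9]CN(C(C)=O)c32)C)=O)cc1`?

Good question; begin with what is drawn around the labelled atoms. C4 is a carbon of the benzene ring, and it bears the radical in the reactant. One ring neighbour of C4 carries the nitrogen, and that nitrogen holds an acetyl group and the allyl group. The next ring carbon around from the nitrogen-bearing carbon, on the side away from C4, carries a carbon with two fluorines, joined to the carbonyl of the hydrazide chain. In the allyl group, C9 is the inner alkene carbon, bonded to the methylene on nitrogen, and C3 is the terminal methylene end.

Now the bonds. C3-C4 forms, and C3-C9 turns into a single bond. In the product, C9 carries the radical. This is a six-membered ring closure by an aryl radical on an allyl group.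

How long is the forming bond at the saddle point, and how much has C3-C9 stretched there? The transition state shows C3-C4 measuring 2.30 Å in the transition state and C3-C9 measuring 1.35 Å in the transition structure. For comparison, the drawn double bond shows C3-C9 of length 1.32 Å in the path's first minimum. As single bonds, the pair then shows C3-C4 at 1.51 Å at the path's end and C3-C9 measuring 1.50 Å at the path's product end.

How large is the barrier, and where does the step finish? For the energies, gas-phase electronic energy is meant, measured from the minimum on the reactant side. The neural network potential OrbMol v2 yielded both geometries and energies. For this ring closure the calculation shows a 7.2 kcal/mol barrier. The step finishes with a -36.2 kcal/mol reaction energy, between the minima at either end. One starting conformer stands behind the barrier. The potential was fitted to ωB97M-V/def2-TZVPD.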